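`CCC[NH2+:1][BH3-:6].C[C:9](CC(F)F)=[O:5]>>CCC[NH:1][BH2:6].C[C@@H:9](CC(F)F)[OH:5]`

`CCC[NH2+:1][BH3-:6].C[C:9](CF)=[O:5]>>CCC[NH:1][BH2:6].C[C@H:9](CF)[OH:5]`

The two reactions shown share their class: either one, taken from left to right as drawn, is a transfer of two hydrogens from an amine borane to a carbonyl group.

The two reactions differ at one place: the methylene carbon bonded to C9 carries a difluoromethyl group in the difluoromethyl member and a fluorine atom in the fluoro member. The left-hand side of each reaction holds two molecules. One is propylamine borane, with a formal positive charge on N1, which bears the propyl group and two hydrogens, among them H1, and a formal negative charge on B6, which bears three hydrogens, among them H6. The other is a ketone, whose carbonyl group joins C9 to O5 by a double bond. The right-hand side holds two neutral molecules: an aminoborane, with one hydrogen on N1 and two on B6, and a secondary alcohol, with its hydroxyl group on C9. In both members the right-hand side has the bonds H1-O5 and H6-C9, and the bonds H1-N1 and B6-H6 are gone. C9-O5 drops to a single bond, and C9 bears four different groups on the right-hand side. On both sides of each reaction the methylene carbon stands next to C9, and the varied group sits on that carbon, separated from C9 by it.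

Lower means further towards the negative; at 1.0 kcal/mol or less apart, two reaction energies are too close to call; a reaction energy is, for both members, the difference between the separate, relaxed molecules of the two sides, left-hand side subtracted from right-hand side; only the level changes; the reaction energies stay electronic and in the gas phase; the structures of reactants and products were optimised once, at B3LYP-D3(BJ)/def2-SVP, and both levels use them.

For the reaction energy at M06-2X/def2-TZVP the calculation returns -21.9 kcal/mol for the difluoromethyl member and -23.4 kcal/mol for the fluoro member: a difference of 1.5 kcal/mol, and the fluoro member lies lower.

The reaction energies at ωB97M-V/def2-TZVP are -19.6 kcal/mol (the difluoromethyl member) and -21.1 kcal/mol (the fluoro member); the fluoro member's reaction energy is the lower of the two, by 1.5 kcal/mol.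

The difference, the fluoro member's reaction energy less the difluoromethyl member's, is itself a reaction energy: that of a formal exchange, the fluoro member's reaction run forwards and the difluoromethyl member's run backwards.

The step from M06-2X/def2-TZVP to ωB97M-V/def2-TZVP changes the reaction energy of the difluoromethyl member by +2.3 kcal/mol and that of the fluoro member by +2.3 kcal/mol: the difference stays at -1.5 kcal/mol, the same to the tenth.

For this class the count runs over 271 pairs, which draw on 249 reactions: a reaction energy shifts by 2.3 kcal/mol in the median, a difference by 0.1 kcal/mol (sizes only); eight in ten differences change by 0.3 kcal/mol at most; ranking is possible at M06-2X/def2-TZVP for 196 pairs: at ωB97M-V/def2-TZVP the ranking comes out the same in 191, opposite in none, too close to call in 5; this pair is part of that count.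

For one more pair from the class, take the difference as it stands at M06-2X/def2-TZVP and use that value at ωB97M-V/def2-TZVP: eight pairs out of ten stay within 0.3 kcal/mol; the ranking is kept in 191 of 196 ranked pairs; the 0.1 kcal/mol of a difference compares with 2.3 kcal/mol for a reaction energy on its own: at least double; the 0.3 kcal/mol reflects how the differences scatter, not how accurate either level is.

In this pair the difference is the same to the tenth at both settings, within the rule's 0.3 kcal/mol; at M06-2X/def2-TZVP as at ωB97M-V/def2-TZVP, the lower reaction energy belongs to the fluoro member.

How often such an estimate holds was counted on some computed cases of the class; for further cases it may hold less often.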